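Let us put the two reactions on the board and read them as drawn. Here is the hydrogen member, with its reacting atoms labelled: `[CH:5]#[N+:1][S-:3].CC[C:8](C1CC1)=[O:2]>>CC[C@:8]1(C2CC2)[S:3][N:1]=[CH:5][O:2]1`. And here is the methyl member: `C[C:5]#[N+:1][S-:3].CC[C:8](C1CC1)=[O:2]>>CC[C@@:8]1(C2CC2)[S:3][N:1]=[C:5](C)[O:2]1`.

On the left of each stands a chain of three atoms, C5, N1 and S3, with a triple bond from C5 to N1 and a single bond from N1 to S3, drawn with a plus on N1 and a minus on S3. The partner is the same ketone in both, `CC[C:8](=[O:2])C1CC1`, which carries an ethyl group and a cyclopropyl ring on its carbonyl carbon C8. Two bonds form: C5-O2 joins one end of the chain to the carbonyl oxygen, and S3-C8 joins the other end to the carbonyl carbon. As drawn, O2-C8 drops to a single bond and C5-N1 ends as a double bond. The ring that closes holds C8, S3, N1, C5 and O2.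

The one change sits on C5: hydrogen in one member, methyl in the other. C5 is itself a reacting atom, the one that gains the bond to O2, and S3 stands at the other end of the chain. What does the swap do to the barrier? What does the transition state look like at C5-O2, with the group right on its carbon? And what of S3-C8?

Take the barrier. We fix our terms here: the level is ωB97M-V/def2-TZVP//B3LYP-D3(BJ)/def2-SVP in the gas phase and the energies are given in electronic energy, unless something else is named; a barrier is counted from the separated molecules. On swapping the group, from the hydrogen member to the methyl member the barrier in electronic energy above the separated molecules at ωB97M-V/def2-TZVP//B3LYP-D3(BJ)/def2-SVP in the gas phase goes down by 2.1 kcal/mol, from 9.9 kcal/mol to 7.8 kcal/mol.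

Now we look at the two transition states, with one convention in place: the bond orders are of Wiberg's kind, in the IAO basis, at B3LYP-D3(BJ)/def2-SVP. The transition state is early in both members. The optimised structures have C5-O2 at 1.89 Å and S3-C8 at 2.73 Å at the transition state of the hydrogen member, and C5-O2 at 1.92 Å and S3-C8 at 2.58 Å at the transition state of the methyl member.

We begin at the changed atom, with C5-O2. The two members are about the same in the C5-O2 distance and the share of its change in bond order that C5-O2 has made, all at the transition state.

Then we cross to the other end of the chain, to S3-C8. Its length comes next: S3-C8 at the transition state of the methyl member, 2.58 Å, is shorter than that bond at the transition state of the hydrogen member, 2.73 Å. In bond order, the share of its change in bond order that S3-C8 has made at the transition state of the hydrogen member, 31%, is smaller than that at the transition state of the methyl member, 38%. How evenly do the two new bonds grow in the hydrogen member? At the transition state of the hydrogen member, C5-O2 and S3-C8 are about equally far along.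

Then the end of the step, with the ring closed. The reaction energy in electronic energy between the separate, relaxed molecules of the two sides at ωB97M-V/def2-TZVP//B3LYP-D3(BJ)/def2-SVP in the gas phase for the hydrogen member, -37.3 kcal/mol, is lower than that for the methyl member, -35.9 kcal/mol.

The barrier can also be read at the level of the geometries. The barrier in electronic energy above the separated molecules at B3LYP-D3(BJ)/def2-SVP in the gas phase for the hydrogen member, 6.9 kcal/mol, is higher than that for the methyl member, 5.2 kcal/mol.

And the S3-C8 distance at the transition state, how does it go with the barrier in this pair?

In this pair the lower barrier in electronic energy above the separated molecules at ωB97M-V/def2-TZVP//B3LYP-D3(BJ)/def2-SVP in the gas phase goes with the shorter S3-C8 distance at the transition state.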